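`C[B:1](C)[C@H:8]1[CH:2]=[CH:5][CH:6]=[C:3]1c1ccoc1>>C[B:1](C)[C@@H:2]1[CH:8]=[C:3](c2ccoc2)[CH:6]=[CH:5]1`

`C[B:1](C)[C@H:8]1[CH:2]=[CH:5][CH:6]=[C:3]1C1CC1>>C[B:1](C)[C@@H:2]1[CH:8]=[C:3](C2CC2)[CH:6]=[CH:5]1`

Read from left to right, both reactions drawn here are of one class: each is a [1,5]-sigmatropic shift of a boryl group around a cyclopentadiene ring.

Same in both: a five-membered carbon ring with two double bonds, and a dimethylboryl group on the one saturated ring carbon. In the labels, that carbon is C8, it carries one hydrogen, and its ring neighbours are C2 and C3. Bond changes, written once for the 3-furyl member and the cyclopropyl member: B1-C2 forms and B1-C8 breaks. Boron starts on C8 and ends on C2. In the ring, C8-C3 rises to a double bond and C5-C6 rises to a double bond, while C2-C5 drops to a single bond and C6-C3 drops to a single bond. The one thing changed is the group on C3: a 3-furyl group in the 3-furyl member, a cyclopropyl group in the cyclopropyl member. The furan ring has five atoms, one of them oxygen; the cyclopropyl ring has three carbons. Note the position: the group sits next to a reacting atom. C3 is bonded to C8 on both sides of the arrow and has no bond to boron on either. Each product is again a cyclopentadiene, with C2 as the saturated carbon holding boron and one hydrogen, and the group still on C3, one ring atom removed from C2.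

Both media use one set of geometries, optimised in the gas phase; either member's barrier starts from the reactant at its lowest located minimum; all barriers here are electronic energies from one level, B3LYP-D3(BJ)/def2-SVP; no lower barrier is named where the two lie within 1.0 kcal/mol.

The barriers in the gas phase are 4.7 kcal/mol for the 3-furyl member and 3.6 kcal/mol for the cyclopropyl member, a gap of 1.1 kcal/mol with the cyclopropyl member as the lower.

The 3-furyl member's barrier stands at 4.7 kcal/mol and the cyclopropyl member's at 3.7 kcal/mol in a conductor-like polarizable continuum model of acetonitrile, a gap of 1.0 kcal/mol: too close to call.

Set against the gas phase, the conductor-like model of acetonitrile moves the 3-furyl member's barrier by 0.0 kcal/mol and the cyclopropyl member's by +0.1 kcal/mol; the gap, the cyclopropyl member's barrier less the 3-furyl member's, goes from -1.1 kcal/mol to -1.0 kcal/mol: a move of 0.1 kcal/mol.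

Taking the counted pairs of the class together, 71 pairs of 53 reactions, a barrier's move has a median size of 0.1 kcal/mol, a gap's move one of 0.2 kcal/mol, and eight of ten gaps move by no more than 0.9 kcal/mol; 45 of the pairs have a gap that is called in the gas phase: in the conductor-like model of acetonitrile the order is kept in 30 of these, turned round in none and too close to call in 15; the count takes in this pair too.

With a further pair of the class in view, carry the gap over from the gas phase to the conductor-like model of acetonitrile unchanged and allow 0.9 kcal/mol, which covers eight cases of ten; a barrier by itself moves by 0.1 kcal/mol in the median, no further than a gap (0.2 kcal/mol); none of these numbers says how accurate the continuum model is.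

Here the gap moves by 0.1 kcal/mol, which is within the allowance of 0.9 kcal/mol; the order of the two is called in the gas phase and too close to call in the conductor-like model of acetonitrile.

How often such an estimate holds was counted on some computed cases of the class; for further cases it may hold less often.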